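Let us start where the forecaster started, with nothing but the two drawings on the board. The forecaster thought at once of a cycloaddition in which a diene closes a ring onto an alkene that carries an aldehyde group. We write the whole thing out with labels, `[CH2:9]=[CH:8][CH:2]=[CH2:3].C/[CH:1]=[CH:5]/C=O>>C[C@@H:1]1[CH2:9][CH:8]=[CH:2][CH2:3][C@H:5]1C=O`, and fix our names: partner A is `[CH2:9]=[CH:8][CH:2]=[CH2:3]`, which bears C2, C3, C8 and C9, and partner B is `C/[CH:1]=[CH:5]/C=O`, which bears C1 and C5.

What can we read off the drawing ourselves? C9-C1 forms and C3-C5 forms, and the product is a six-membered ring. C1 bears the methyl group, and C5 bears the aldehyde group. Within the diene, C8-C2 rises to a double bond. C9-C8 drops to a single bond, C2-C3 drops to a single bond, and C1-C5 drops to a single bond.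

Now the forecaster's line of thought. The forecaster reasoned that the aldehyde group polarises the alkene, but mistook C5 for the reactive end, which in an enal is the electrophilic β carbon, here C1. It reasoned that the methyl group on C1 donates weakly and gets in the way of approach at that end. From this the forecaster concluded that C3-C5 should be the shorter of the two new contacts at the saddle point, and that C9-C1 should be the longer one. The difference was expected to stay moderate, since the forecaster judged both substituents to be weak influences. For the climb, the forecaster argued from what a dispersion-corrected hybrid functional would give for a simple enal with this diene. It thought that the exo approach and the s-cis carbonyl would each add something on top. The forecaster assumed that a cycloaddition releasing heat would have an early transition state, with both new contacts still long.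

We turn to the optimised structure. The reacting atoms form a ring of six atoms there, in an exo approach with the aldehyde carbonyl s-cis to the C1-C5 double bond, and the path runs in one stage. We look at the methyl end of the alkene, where the calculation finds a C9-C1 distance of 2.07 Å at the transition state. The forecast of 2.40 Å for C9-C1 was 0.33 Å too long. At the aldehyde end, the same saddle point shows a C3-C5 distance of 2.49 Å. On this second contact, the forecast of 2.18 Å for C3-C5 was 0.31 Å too short.

How do the atoms move across the saddle? The structure has a single imaginary frequency of 441i cm-1, and in that motion C9-C1 makes up 68% of the stretching of the two forming bonds in the imaginary mode.

Which way do the electrons go between the two molecules? A word on conventions before any energy goes on the board: what follows is enthalpy at B3LYP-D3(BJ)/def2-SVP in the gas phase wherever nothing else is named, with each barrier counted from the separated molecules. On the orbital energies, the gap from the HOMO of partner A to the LUMO of partner B, 4.7 eV, is smaller than the gap from the HOMO of partner B to the LUMO of partner A, 5.9 eV. One more convention: the charges are IAO charges and the bond orders are of Wiberg's kind, in the IAO basis. At the saddle point itself, partner A has given up 0.10 e of charge at the transition state.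

Next we ask how high the saddle point stands. For the ring closure as a whole the computation yields a reaction energy of -37.0 kcal/mol in enthalpy between the separate, relaxed molecules of the two sides at B3LYP-D3(BJ)/def2-SVP in the gas phase. The climb comes out as a 14.1 kcal/mol barrier in enthalpy above the separated molecules at B3LYP-D3(BJ)/def2-SVP in the gas phase. For that quantity, the blind forecast of 20.5 kcal/mol for the barrier in enthalpy above the separated molecules at B3LYP-D3(BJ)/def2-SVP in the gas phase was 6.4 kcal/mol too high.

The remaining question is how far bonding has come at the top. For the two new bonds, the bond order of C9-C1 at the transition state, 0.45, is larger than that of C3-C5, 0.26. Set against the product, C9-C1 has covered 45% of the way to its product bond order at the transition state, and C3-C5 has covered 27% of the way to its product bond order. In the old pi framework we find a C8-C2 bond order of 1.36, a C9-C8 bond order of 1.44 and a C2-C3 bond order of 1.57. The alkene of partner B keeps a C1-C5 bond order of 1.40. Over the pair of new bonds, on average the two forming bonds stand at 36% of their change in bond order. As for where the saddle point lies along the way, the blind forecast that the transition state would be early holds: the transition state is early.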